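A: How high is the barrier when the saturated ring of this molecule moves?
B: Start from the drawing: `c1(=O)c(cn(-c2ccc(cc2)O)c2cc([N:6]3[CH2:8][C@@H:3]([CH3:5])[NH:9][C@H:2]([CH2:4]3)[CH3:1])c(cc12)F)C(=O)O`.
A: What do the numbers come from?
B: Energies and coordinates stem from a neural network potential, OrbMol v2.
A: And what does the drawing give us?
B: The ring runs C3-C8-N6-C4-C2-N9 and closes by the bond between N9 and C3. N6 joins the fused aromatic core at the carbon next to the one carrying fluorine. That core also carries a carboxylic acid, a ketone and a hydroxyphenyl group on its ring nitrogen. Methyl groups C1 and C5 sit on C2 and C3, on either side of N9, which carries H9.
A: What kind of step is this?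
B: The step is a piperazine ring passing out of its chair.
A: Which chair does it leave, and what shape does it reach?
B: The chair is the one in which C5 on C3 is equatorial, C1 on C2 is equatorial and H9 on N9 is equatorial. The ring sets out as a chair and ends as a boat-like form.
A: What happens at N6, the atom holding the core?
B: The total of the bond angles around N6 is about 350° in the chair, 343° at the top of the barrier and about 345° in the boat-like form.
A: And how deep is the ring's pucker along the way?
B: The ring's puckering amplitude moves from 0.57 Å through 0.55 Å at the top of the barrier to 0.67 Å.
A: What do the energies refer to?
B: The measure is gas-phase electronic energy, from the starting minimum. The step has a barrier of 10.1 kcal/mol. The barrier comes from one starting conformer. The second minimum sits 8.2 kcal/mol above the first. The boat-like form faces a return barrier of 1.9 kcal/mol.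
A: What stands behind those energies?
B: The potential approximates ωB97M-V in def2-TZVPD.
A: And the other chair?
B: The inverted chair lies beyond this step and was not computed.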